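Which bonds must be made and broken in `FC(F)[C:1]#[N+:6][S-:9].C[C:7](C)=[CH:3]c1ccco1>>C[C:7]1(C)[S:9][N:6]=[C:1](C(F)F)[C@@H:3]1c1ccco1`, and what barrier does this step have?

As drawn, from left to right, this step is a 1,3-dipolar cycloaddition of a nitrile sulfide to an alkene.

C1-C3 and S9-C7 are the two bonds to be made, and no bond is broken outright: C1-N6 goes from a triple to a double bond, and C3-C7 drops to a single bond. The nitrile sulfide `FC(F)[C:1]#[N+:6][S-:9]` is an open chain of three heavy atoms, C1, N6 and S9. C1 carries a difluoromethyl group as its one substituent, N6 holds a formal positive charge, and S9, the terminal atom, holds a formal negative charge and has no other bond. The alkene `C[C:7](C)=[CH:3]c1ccco1` has its double bond between C3 and C7. C7 bears two methyl groups. C3 bears one hydrogen and a furan ring, joined through the ring carbon next to the furan oxygen. The atoms of the furan ring stay as drawn on both sides of the arrow. The pairing as drawn puts the carbon end of the chain, C1, onto C3, the alkene carbon with the furan ring, and the sulfur end, S9, onto C7, the alkene carbon with the two methyl groups.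

The product `C[C:7]1(C)[S:9][N:6]=[C:1](C(F)F)[C@@H:3]1c1ccco1` holds a new five-membered ring of three carbons, one nitrogen and one sulfur, and it carries no formal charges. C7 now bears S9 beside its two methyl groups, C1 bears C3 beside its difluoromethyl group, and C3 is a stereocentre, drawn with one configuration.

Counted from the separated molecules: electronic energies, gas phase, geometries from B3LYP-D3(BJ)/def2-SVP throughout.

Between M06-2X/def2-TZVP and ωB97M-V/def2-TZVP this step's barrier moves by -1.8 kcal/mol: from 9.3 kcal/mol to 7.5 kcal/mol.

That move has a median of -1.4 kcal/mol in its class (462 steps computed alike) and runs from -2.1 kcal/mol to -0.9 kcal/mol in eight of ten: this step lies inside that span.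

For a next step of this class computed alike: add the class's median to the barrier at M06-2X/def2-TZVP and allow for 0.7 kcal/mol: in eight of ten or more of these steps the sum lay that near the barrier at ωB97M-V/def2-TZVP.

For this step too the sum came within the allowance: 7.9 kcal/mol, 0.4 kcal/mol from its barrier at ωB97M-V/def2-TZVP; with nothing added the two barriers lie 1.8 kcal/mol apart; this step is itself among the 462 steps counted.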